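One group separates the two reactions. The aldehyde `O=CCF` carries a fluorine on its methylene carbon, and the aldehyde `O=CCc1cccnc1` carries a 3-pyridyl ring on that same carbon. Everything else is shared, down to the partner `COc1ccco1`. For the fluoro member the step is drawn as `CO[c:5]1o[cH:3][cH:4][cH:2]1.FC[CH:8]=[O:9]>>CO[C@:5]12O[C@H:3]([CH:4]=[CH:2]1)[O:9][C@@H:8]2CF`. Read off the labels: C5 of the ring binds C8 of the aldehyde, and C3 of the ring binds O9. Two bonds form, C5-C8 and C3-O9; C8-O9, C2-C5 and C3-C4 drop to single bonds, and C2-C4 rises to a double bond.

Where does the change stand relative to all this? The methylene carbon is bonded to C8, and C8 gains a bond. The varied group is attached to that methylene carbon, so it stands on no reacting atom, one carbon away from C8.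

Three things have to be known about this swap. Does it touch the barrier, and by how much? Does it touch the two new bonds at the transition state? Does it touch the energy of the whole step?

Take the barrier now. What follows is electronic energy at ωB97M-V/def2-TZVP on geometries from B3LYP-D3(BJ)/def2-SVP in the gas phase, with each barrier counted from the separated molecules, wherever nothing else is named. Between the two aldehydes, from the fluoro member to the 3-pyridyl member the barrier in electronic energy above the separated molecules at ωB97M-V/def2-TZVP//B3LYP-D3(BJ)/def2-SVP in the gas phase goes up by 1.5 kcal/mol, from 22.0 kcal/mol to 23.5 kcal/mol.

That is one number for each member; the structures at the transition state have still to be inspected. The bond that ends at C8 is C5-C8: how long is it in each member, and how much of its change in bond order has it made? The same two questions go to C3-O9, the bond that ends at the oxygen of the aldehyde. The bond orders are of Wiberg's kind, in the IAO basis, at B3LYP-D3(BJ)/def2-SVP. Set side by side, the two members are about the same in the C5-C8 distance, the C3-O9 distance, the share of its change in bond order that C5-C8 has made and the share of its change in bond order that C3-O9 has made, all at the transition state.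

Where on the path does each transition state stand? In the calculation, the transition state is central in both members.

And where does the step end? Across the whole step, the reaction energy in electronic energy between the separate, relaxed molecules of the two sides at ωB97M-V/def2-TZVP//B3LYP-D3(BJ)/def2-SVP in the gas phase for the fluoro member, -2.8 kcal/mol, and that for the 3-pyridyl member, -2.5 kcal/mol, are about the same.

One check remains: what does the level of the geometries give for the same pair of barriers? Here the barrier in electronic energy above the separated molecules at B3LYP-D3(BJ)/def2-SVP in the gas phase for the fluoro member, 18.7 kcal/mol, is lower than that for the 3-pyridyl member, 20.7 kcal/mol.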